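How far apart are the reaction energies of this step in its two kinds of energy, and which way does the correction run?

Let us take it slowly, and start from what sits at the reacting atoms in `CC[CH:1]=[C:3]=O.C1C[CH:4]=[CH:2]1>>CC[C@@H:1]1[C:3](=O)[C@H:2]2CC[C@@H:4]12`: C1 carries an ethyl group, C3 carries the oxygen, and C2 and C4 are the two alkene carbons of the ring, each with one hydrogen.

The step drawn here, read from left to right, is a [2+2] cycloaddition of a ketene with an alkene to a cyclobutanone.

On the left stand two molecules: the ketene `CC[CH:1]=[C:3]=O`, with C3 doubly bonded to C1 and to the oxygen, and cyclobutene `[CH:4]1=[CH:2]CC1`, with its double bond at C2-C4. On the right stands one molecule, `CC[C@@H:1]1[C:3](=O)[C@H:2]2CC[C@@H:4]12`, which holds two four-membered rings sharing one bond. C1-C4 is a new bond, and C3-C2 is a new bond. C1-C3 drops to a single bond, and C2-C4 drops to a single bond. The product is drawn with a defined configuration at each of C1, C2 and C4.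

Both reaction energies are taken between the separate, relaxed molecules of the two sides, the reactant side's energy being taken off the product side's; the level is B3LYP-D3(BJ)/def2-SVP in the gas phase, for geometries and harmonic frequencies too; throughout this class two molecules become one. In electronic energy the reaction energy is -32.6 kcal/mol, with zero-point energy -28.2 kcal/mol: this step's correction comes to +4.4 kcal/mol. Zero-point energy is what vibrations hold even at absolute zero; one molecule made from two has more vibrations than the two had together. Across all classes, over 22,029 computed steps in which two molecules become one (none larger than 28 non-hydrogen atoms), +4.5 kcal/mol is the median correction, and from +3.4 kcal/mol to +5.6 kcal/mol lie four in five; so a step of no known class is estimated by its electronic reaction energy plus 4.5 kcal/mol, with 1.1 kcal/mol as the margin. That margin comes from the classes counted, most of them cycloadditions, and holds less often outside them. In this class by itself 85 steps are counted: a median correction of +4.1 kcal/mol, with four in five from +3.5 kcal/mol to +5.0 kcal/mol; the step told here stands inside that range. To estimate the reaction energy with zero-point energy of a further step of this class, add 4.1 kcal/mol to its electronic reaction energy and allow 0.9 kcal/mol, that range's farthest reach from its median; the two margins come from how far the corrections scatter; the error of the level itself is in neither. For this step the coarser estimate is -28.1 kcal/mol, the computed value -28.2 kcal/mol: 0.1 kcal/mol away, inside the coarser rule's margin of 1.1 kcal/mol. With the class's median instead, -32.6 kcal/mol plus 4.1 kcal/mol makes -28.5 kcal/mol, 0.3 kcal/mol away from the computed -28.2 kcal/mol, inside the class's margin of 0.9 kcal/mol; of the two the rule by the count of molecules lands nearer.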